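The reactant end of the path holds two partners, and the reaction as drawn is `CO[NH2+:9]/[C:1](=C(/C)Cl)[O-:3].[OH2:2]>>CO[NH:9]/[C:1](=C(/C)Cl)[OH:3].[OH2:2]`. The step drawn here, read from left to right, is a proton transfer step of an addition of a nitrogen nucleophile to a heterocumulene (the proton moves in the zwitterion over one relay molecule). One partner, `CO[NH2+:9]/[C:1](=C(/C)Cl)[O-:3]`, carries a positive formal charge on N9 and a negative formal charge on O3. N9 bears two hydrogens, H9 among them, along with a methoxy group, and it is bonded to C1. O3 is bonded to C1 as well. C1 is double-bonded to a carbon that carries a chlorine atom and a methyl group. The other partner, `[OH2:2]`, is the relay molecule: O2 bears two hydrogens, H2 among them. Two bonds form, H9-O2 and O3-H2. Two bonds break, H9-N9 and O2-H2. O2 thus takes up H9 and gives H2 to O3. H9 and H2 are the two hydrogens that change owner, and O2 stands between N9 and O3 in the drawn relay. On the right of the arrow, `CO[NH:9]/[C:1]([OH:3])=C(/C)Cl` has a neutral N9 bearing one hydrogen and a hydroxyl group on C1, while `O` is again the relay molecule, now holding H9. The methoxy group, the chlorine atom and the methyl group keep their places in the drawing.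

Unless something else is named, an energy here is an electronic energy at B3LYP-D3(BJ)/ma-def2-SVP (with p functions on hydrogen) in a conductor-like polarizable continuum model of water and a barrier is counted from the complex of the two partners; the geometries were optimised in that medium too. The bond orders are of Wiberg's kind, in the IAO basis and the charges are IAO charges. Along the path, the atoms to look at are H9 and H2. In the calculation, 5% of the way along the stretch of the path in which the bonds change, the electronic energy at B3LYP-D3(BJ)/ma-def2-SVP (with p functions on hydrogen) in a conductor-like polarizable continuum model of water lies 1.1 kcal/mol above the complex of the two partners; H9-O2 measures 1.66 Å (bond order 0.14), O3-H2 measures 1.62 Å (0.16), H9-N9 measures 1.06 Å (0.73), O2-H2 measures 1.00 Å (0.71).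

Where does the transition state lie? The transition state comes at 38% of the stretch of the path in which the bonds change. The calculation finds a 7.8 kcal/mol barrier at B3LYP-D3(BJ)/ma-def2-SVP (with p functions on hydrogen) in a conductor-like polarizable continuum model of water, in electronic energy, above the complex of the two partners. Beside it stands an 8.7 kcal/mol barrier at ωB97M-V/def2-TZVP//B3LYP-D3(BJ)/ma-def2-SVP (with p functions on hydrogen) in a conductor-like polarizable continuum model of water, in electronic energy, above the complex of the two partners. How far have the four bonds come at the transition state? At the transition state the four forming and breaking bonds stand, on average, at 42% of their change in bond order; under 40% counts as early and over 60% as late, so it is central; the per cent of the stretch measures something else, the place on the way. How do the two bonds to H9 compare there? At the transition state, H9-O2 and H9-N9 are about equally far along. And the two bonds to H2? O3-H2 and O2-H2 are about equally far along at the transition state. Do the bonds change together or one after the other? Along the path H9-N9 and O2-H2 change together, and along the path H9-O2 and O3-H2 change together. Along the path the bonds change in one stage.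

The atoms to look at next are N9 and O2, which give up H9 and H2 in this step. In the computed path, 97% of the way along the stretch of the path in which the bonds change, the electronic energy at B3LYP-D3(BJ)/ma-def2-SVP (with p functions on hydrogen) in a conductor-like polarizable continuum model of water lies 7.6 kcal/mol below the complex of the two partners; H9-O2 measures 0.99 Å (bond order 0.76), O3-H2 measures 0.99 Å (0.73), H9-N9 measures 1.86 Å (0.10), O2-H2 measures 1.73 Å (0.13). For the whole step, the calculation gives a reaction energy of -8.6 kcal/mol at B3LYP-D3(BJ)/ma-def2-SVP (with p functions on hydrogen) in a conductor-like polarizable continuum model of water, in electronic energy, between the minima at the two ends of the path.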